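`COC(=O)[C@:7]12C[C@](C)(C(C)=O)[C@H:4]([CH:9]=[N:5]1)[N:8]=[N:6]2`

C7 carries the ester group, and its other neighbours are N5, N6 and a methylene carbon. C4 carries one hydrogen and is bonded to C9, to N8 and to a ring carbon that holds a methyl group and an acetyl group. N6 and N8 are joined by a double bond as drawn, and C9 and N5 form the imine link between the two bridgeheads C7 and C4. The step as drawn is `COC(=O)[C@:7]12C[C@](C)(C(C)=O)[C@H:4]([CH:9]=[N:5]1)[N:8]=[N:6]2>>COC(=O)[C:7]1=[N:5][CH:9]=[CH:4][C@@](C)(C(C)=O)C1.[N:8]#[N:6]`.

As drawn, from left to right, this step is a retro-Diels-Alder loss of dinitrogen from the bicyclic adduct of an azine and an alkene.

As drawn, C7-N6 breaks and N8-C4 breaks. C7-N5 rises to a double bond, C4-C9 rises to a double bond, N6-N8 rises to a triple bond, and C9-N5 drops to a single bond. N6 and N8 leave as a molecule of their own.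

The forecaster reasoned that a very stable small molecule would leave and that conjugation would appear in the remaining ring. The forecaster concluded that the driving force should be large and the transition state early. The forecaster expected C7-N6 to stretch before N8-C4, because partial positive or radical character at C7 should be stabilised by N5 and by the ester carbonyl, a partly mistaken premise, since an ester stabilises radical character but not positive charge. The forecaster pictured the two cleavages sharing one transition state, in a single sweep with no pause at an intermediate. The forecaster guessed that the conjugation gained in the product and the ester group at C7 should lower the barrier somewhat.

Every height needs its convention: barriers are counted from the minimum at the reactant end of the path; unless something else is named they are given in electronic energy, in the gas phase, at B3LYP-D3(BJ)/def2-SVP. The bond orders are of Wiberg's kind, in the IAO basis.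

So where, on the way from C7-N6 intact to C7-N6 gone, does the transition state lie? The transition state comes at 24% of the stretch of the path in which the bonds change. And what do C7-N6 and N8-C4 look like at that spot? 24% into the stretch of the path in which the bonds change, the electronic energy at B3LYP-D3(BJ)/def2-SVP in the gas phase stands at 5.5 kcal/mol above the minimum at the reactant end of the path; C7-N6 is 1.85 Å long (bond order 0.55), N8-C4 is 1.76 Å long (0.63).

How far have the changes around C7 and C4 really come by then? The blind forecast that the transition state would be early holds: judged by how far the bond changes have come at the transition state, 36% on average (under 40% early, over 60% late), the transition state is early; the per cent of the stretch says where it lies on the way, which is another measure.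

Does the path pause anywhere between the reactant and the loss of N6 and N8? The blind forecast that the path would run in one stage holds: the path has a single stage.

What, then, of the sequence of C7-N6 and N8-C4? The forecast that C7-N6 would change before N8-C4 along the path has the numbers leaning in its favour: they put C7-N6 ahead, though not by enough on every measure for a firm call.

And how much is left of those two bonds on the far side of the saddle point? 74% into the stretch of the path in which the bonds change, the electronic energy at B3LYP-D3(BJ)/def2-SVP in the gas phase stands at 15.7 kcal/mol below the minimum at the reactant end of the path; C7-N6 is 2.33 Å long (bond order 0.09), N8-C4 is 2.28 Å long (0.11).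

The point at 74% of that stretch is not the path's end: its energy stands 22.8 kcal/mol above the minimum at the product end of the path. The step has a -38.5 kcal/mol reaction energy in electronic energy between the minima at the two ends of the path at B3LYP-D3(BJ)/def2-SVP in the gas phase.

How high is the barrier, once it is looked at squarely? The calculation gives a barrier of 9.3 kcal/mol in electronic energy above the minimum at the reactant end of the path at ωB97M-V/def2-TZVP//B3LYP-D3(BJ)/def2-SVP in the gas phase, and alongside it a barrier of 5.5 kcal/mol in electronic energy above the minimum at the reactant end of the path at B3LYP-D3(BJ)/def2-SVP in the gas phase. The blind forecast of 27.0 kcal/mol for the barrier in electronic energy above the minimum at the reactant end of the path at B3LYP-D3(BJ)/def2-SVP in the gas phase came out 21.5 kcal/mol too high.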